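What sits on the reacting atoms? You can read it straight off the drawing: `C[S@@:5]([CH2:6][CH3:9])=[N:4]S(=O)(=O)C(F)(F)F>>[CH2:9]=[CH2:6].C[S:5][NH:4]S(=O)(=O)C(F)(F)F`. As drawn, from left to right, this step is a syn elimination of a sulfilimine over five centres, the nitrogen taking the beta hydrogen, giving an alkene and a sulfenamide. Take the left-hand side. S5 carries three groups: a methyl group, an ethyl group bound through its methylene carbon C6, and N4, drawn with a double bond to S5. N4 bears a trifluoromethylsulfonyl group and, as drawn, has no hydrogen of its own. Where does its hydrogen come from? From C9, the methyl end of the ethyl group, which holds H9 beside two further hydrogens. Which bonds change? H9-C9 breaks and H9-N4 forms: H9 passes from carbon to nitrogen. C6-S5 breaks, and that takes C6 and C9 off sulfur. C9-C6 rises to a double bond, and those two carbons leave as ethene. And the right-hand side? S5 has two neighbours, its methyl carbon and N4, with a single bond drawn between sulfur and nitrogen, and N4 carries the former H9 next to the sulfonyl group. The barriers told here are electronic energies, all at B3LYP-D3(BJ)/def2-SVP; every barrier is taken from the reactant at its lowest located minimum; a solvent model enters by single points alone, on the geometries optimised in the gas phase. This step's barrier stands at 24.7 kcal/mol in the gas phase and at 27.6 kcal/mol in a conductor-like polarizable continuum model of toluene, and the shift is +2.9 kcal/mol. Looking at all 75 counted steps of this class, the shifts centre on a median of +1.7 kcal/mol, with eight of ten inside +0.7 kcal/mol to +2.5 kcal/mol; this step is one of the counted; it lies above that span. If a further step of this class is in question, the barrier in the conductor-like model of toluene is estimated as the one in the gas phase plus 1.7 kcal/mol, plus or minus 1.0 kcal/mol, the farthest that the span runs from its median; the margin is as wide as the shift scatters in the class and says nothing of a model's accuracy; more than half of the median shift is margin here (1.0 kcal/mol of 1.7 kcal/mol): the direction carries to a further step, the size much less so. Taking this step as the case, 24.7 kcal/mol plus 1.7 kcal/mol is 26.4 kcal/mol; in the conductor-like model of toluene the calculation finds 27.6 kcal/mol, and that leaves 1.2 kcal/mol, outside the margin; without the 1.7 kcal/mol of the rule the gap is 2.9 kcal/mol. With the geometries unchanged, a better level, ωB97M-V/def2-TZVP, gives this step a gas-phase barrier of 37.0 kcal/mol.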